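What did the forecaster have to go on, and what was withheld? It had the drawn structures, the list of bonds that change, and the method. It had no energy, no length and no bond order from the calculation.

The reactant is `CNC(=O)/[CH:8]=[CH:7]\[O:5][CH2:6][CH:3]=[CH2:4]` and the product is `CNC(=O)[C@@H:8]([CH2:4][CH:3]=[CH2:6])[CH:7]=[O:5]`. Reading the two drawings side by side, O5-C6 breaks and C8-C4 forms. C7-O5 rises to a double bond and gives the aldehyde group. C6-C3 rises to a double bond and gives the terminal alkene. C8-C7 drops to a single bond, and C3-C4 drops to a single bond. C8 carries the methylamide group in both structures. The reacting atoms form a ring of six atoms at the transition state, and the optimised shape is a chair.

How would somebody argue from that alone? The forecaster pictured a single cyclic step without an intermediate and without new charges. It reasoned that the barrier would be the cost of stretching the ether bond set against the gain from the new carbon-carbon bond. The forecaster thought that the amide carbonyl on C8 should polarise the breaking bond and steady negative character on the vinyl part, which should bring the barrier down relative to an unsubstituted ether of this kind. Against that, the forecaster argued that the cis placement of the amide would cost something in a chair. The net expectation was a barrier somewhat under that of the parent compound. For the geometry, the forecaster assumed that breaking would run slightly ahead in distance, so that the ether bond should be clearly stretched while the new bond should still be long. With both bonds pictured about midway between their end values, the forecaster concluded that the transition state would be central.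

What has to be known to test the geometry? The starting and final lengths give the frame: the optimised structures have O5-C6 at 1.43 Å at the reactant end of the path and C8-C4 at 1.54 Å at the product end of the path. At the saddle point the new bond comes out as C8-C4 at 2.44 Å at the transition state. On this distance, the forecast of 2.25 Å for C8-C4 is 0.19 Å shorter than the calculated value. The ether bond is found with O5-C6 at 1.96 Å. The forecast of 1.95 Å for O5-C6 is 0.01 Å shorter than the calculated value and counts as a hit.

How far along is each bond in electronic terms? A convention is needed here: bond orders are Wiberg bond orders in the IAO basis and charges are IAO charges, at B3LYP-D3(BJ)/def2-SVP. By that count O5-C6 stands at 56% of its change in bond order at the transition state, and C8-C4 stands at 25% of its change in bond order. The new bond is thus less far along than the roughly midway position that the forecaster pictured. Across the pair, the two forming and breaking bonds have made 41% of their change in bond order on average. As to where the saddle point sits on the path, the blind forecast that the transition state would be central holds: this is a central transition state.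

How high is the climb? The convention must be fixed before any value is quoted: energies are given in electronic energy with zero-point energy at ωB97X-D/def2-TZVP//B3LYP-D3(BJ)/def2-SVP in the gas phase, unless something else is named, and a barrier is counted from the minimum at the reactant end of the path. The rearrangement has a barrier of 28.3 kcal/mol in electronic energy with zero-point energy above the minimum at the reactant end of the path at ωB97X-D/def2-TZVP//B3LYP-D3(BJ)/def2-SVP in the gas phase. Concerning that height, the blind forecast of 25.5 kcal/mol for the barrier in electronic energy with zero-point energy above the minimum at the reactant end of the path at ωB97X-D/def2-TZVP//B3LYP-D3(BJ)/def2-SVP in the gas phase lies 2.8 kcal/mol under the calculated value.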